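Notes on `COC[C@H:6]([CH:1]=[CH2:3])[S:9][C:7]#[N:8]>>COC/[CH:6]=[CH:1]/[CH2:3][N:8]=[C:7]=[S:9]`: N8-C3 has to form and S9-C6 has to break.

Reading the left side: S9 is bonded to C6 and to C7, and C7 is triple-bonded to N8. C6 also carries the methoxymethyl group and the vinyl group, whose double bond runs from C1 to C3. Reading the right side: C6-C1 rises to a double bond, C1-C3 drops to a single bond, C7-S9 rises to a double bond, and N8-C7 goes from a triple bond as drawn to a double bond. C7 stays bonded to both S9 and N8, so this chain of three atoms changes its point of attachment, from S9 on C6 to N8 on C3. The methoxymethyl group stays on C6, which is a stereocentre as drawn on the left and no longer one on the right.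

As drawn, from left to right, this step is a [3,3]-sigmatropic rearrangement of an allylic cyanate or thiocyanate to an isocyanate or isothiocyanate.

At the saddle point the reacting atoms C3, C1, C6, S9, C7 and N8 form a ring of six atoms. That saddle point and the minima on both sides were optimised at B3LYP-D3(BJ)/def2-SVP in gas phase, and every other level below is a single point on those geometries.

Open questions for later me: how high is the barrier at the geometry's own level, what is the reaction energy there, and how far do both numbers differ from level to level?

Convention for these notes: read every energy as electronic energy at B3LYP-D3(BJ)/def2-SVP in the gas phase unless the sentence names something else, and every barrier as measured from the reactant at its lowest located minimum.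

The step has a barrier in electronic energy above the reactant at its lowest located minimum at B3LYP-D3(BJ)/def2-SVP in the gas phase that comes to 18.6 kcal/mol. Its two end points are separated by a reaction energy in electronic energy between the reactant and the product, each at its lowest located minimum at B3LYP-D3(BJ)/def2-SVP in the gas phase that comes to -12.4 kcal/mol.

Start with the dispersion term. Leaving it out gives a barrier in electronic energy above the reactant at its lowest located minimum at B3LYP/def2-SVP//B3LYP-D3(BJ)/def2-SVP in the gas phase that comes to 20.6 kcal/mol. The end points come out with a reaction energy in electronic energy between the reactant and the product, each at its lowest located minimum at B3LYP/def2-SVP//B3LYP-D3(BJ)/def2-SVP in the gas phase that comes to -15.4 kcal/mol. At B3LYP-D3(BJ)/def2-SVP, in electronic energy, the D3(BJ) dispersion term lowers the barrier, counted from the reactant at its lowest located minimum, by 2.0 kcal/mol.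

Now only the basis set changes. The step then has a barrier in electronic energy above the reactant at its lowest located minimum at B3LYP-D3(BJ)/6-31G(d)//B3LYP-D3(BJ)/def2-SVP in the gas phase that comes to 17.8 kcal/mol. Its end points show a reaction energy in electronic energy between the reactant and the product, each at its lowest located minimum at B3LYP-D3(BJ)/6-31G(d)//B3LYP-D3(BJ)/def2-SVP in the gas phase that comes to -9.7 kcal/mol. In electronic energy in the gas phase, the change from B3LYP-D3(BJ)/def2-SVP to B3LYP-D3(BJ)/6-31G(d)//B3LYP-D3(BJ)/def2-SVP moves the barrier, counted from the reactant at its lowest located minimum, by 0.8 kcal/mol, which counts as about the same.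

Next, only the functional differs from the geometry's level. The calculation gives a barrier in electronic energy above the reactant at its lowest located minimum at PBE0-D3(BJ)/def2-SVP//B3LYP-D3(BJ)/def2-SVP in the gas phase that comes to 21.9 kcal/mol, and the end points stand at a reaction energy in electronic energy between the reactant and the product, each at its lowest located minimum at PBE0-D3(BJ)/def2-SVP//B3LYP-D3(BJ)/def2-SVP in the gas phase that comes to -13.9 kcal/mol. In electronic energy in the gas phase, the change from B3LYP-D3(BJ)/def2-SVP to PBE0-D3(BJ)/def2-SVP//B3LYP-D3(BJ)/def2-SVP raises the barrier, counted from the reactant at its lowest located minimum, by 3.3 kcal/mol.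

Keeping that functional, change the basis set. Here the step has a barrier in electronic energy above the reactant at its lowest located minimum at PBE0-D3(BJ)/def2-TZVP//B3LYP-D3(BJ)/def2-SVP in the gas phase that comes to 22.9 kcal/mol, with a reaction energy in electronic energy between the reactant and the product, each at its lowest located minimum at PBE0-D3(BJ)/def2-TZVP//B3LYP-D3(BJ)/def2-SVP in the gas phase that comes to -9.2 kcal/mol. In electronic energy in the gas phase, the change from B3LYP-D3(BJ)/def2-SVP to PBE0-D3(BJ)/def2-TZVP//B3LYP-D3(BJ)/def2-SVP raises the barrier, counted from the reactant at its lowest located minimum, by 4.3 kcal/mol.

Last, functional and basis set both differ from the geometry's level. The step has a barrier in electronic energy above the reactant at its lowest located minimum at M06-2X/6-311+G(d,p)//B3LYP-D3(BJ)/def2-SVP in the gas phase that comes to 26.1 kcal/mol, with a reaction energy in electronic energy between the reactant and the product, each at its lowest located minimum at M06-2X/6-311+G(d,p)//B3LYP-D3(BJ)/def2-SVP in the gas phase that comes to -6.2 kcal/mol. In electronic energy in the gas phase, the change from B3LYP-D3(BJ)/def2-SVP to M06-2X/6-311+G(d,p)//B3LYP-D3(BJ)/def2-SVP raises the barrier, counted from the reactant at its lowest located minimum, by 7.5 kcal/mol.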